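On seeing the structures, the forecaster thought this step should be easy. The reaction as drawn is `COC(=O)C[C:1]#[C:5][C:8]1([O:7][S:3]C)CCC1>>COC(=O)C[C:1](=[C:5]=[C:8]1CCC1)[S@@:3](C)=[O:7]`. As drawn, from left to right, this step is a [2,3]-sigmatropic rearrangement of a propargylic sulfenate to an allenyl sulfoxide.

The drawing can be read atom by atom. C8 is a ring carbon of a cyclobutane and it carries O7, which is bonded to S3, and S3 bears a methyl group. C5 joins C8 to the alkyne carbon C1, and C1 bears a methylene group that leads to the methyl ester. On the right of the arrow, C1-S3 is a new bond and C8-O7 is lost. S3 stays bonded to O7 and to its methyl group, and the cyclobutane stays intact as the end of an allene. As drawn, C5-C8 rises to a double bond, O7-S3 rises to a double bond, and C1-C5 drops from a triple to a double bond. The reacting atoms C1, C5, C8, O7 and S3 form a ring of five atoms at the transition state.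

The forecaster reasoned that the sulfur lone pair should be a good nucleophile toward C1. It argued that developing allene character at C8 should help to loosen C8-O7. It expected a weak sulfenate linkage to give way to a strongly bound sulfoxide, and it judged the step downhill. From these points the forecaster inferred a figure for the barrier. The forecaster reasoned that a downhill step with a soft forming bond should have an early transition state. It guessed a length at that transition state for C1-S3 and for C8-O7.

The calculated path can now be taken up. The path has a single stage, and the saddle point on it has a single imaginary frequency of 278i cm-1. The level is ωB97M-V/def2-TZVP//B3LYP-D3(BJ)/def2-SVP in the gas phase, the energies are given in electronic energy and a barrier is counted from the minimum at the reactant end of the path, unless something else is named. Now the height of the climb. The calculation gives a barrier of 23.7 kcal/mol above the minimum at the reactant end of the path, in electronic energy at ωB97M-V/def2-TZVP//B3LYP-D3(BJ)/def2-SVP in the gas phase. The blind forecast of 17.0 kcal/mol for the barrier in electronic energy above the minimum at the reactant end of the path at ωB97M-V/def2-TZVP//B3LYP-D3(BJ)/def2-SVP in the gas phase turned out 6.7 kcal/mol too low.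

The bond that breaks is the next question. The optimised reactant has C8-O7 measuring 1.43 Å at the reactant end of the path, and the saddle point has C8-O7 measuring 1.98 Å at the transition state. The forecast of 1.92 Å for C8-O7 turned out 0.06 Å too short, which counts as a hit. The new bond is read from the opposite end of the path. The optimised product has C1-S3 measuring 1.87 Å at the product end of the path, and the saddle point has C1-S3 measuring 2.41 Å at the transition state. For that carbon-sulfur contact, the forecast of 2.40 Å for C1-S3 turned out 0.01 Å too short, which counts as a hit.

What moves in the imaginary mode? C1-S3 makes up 37% of the stretching of the two forming and breaking bonds in the imaginary mode, and C8-O7 makes up 63% of the stretching of the two forming and breaking bonds in the imaginary mode.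

Bond orders are Wiberg bond orders in the IAO basis and charges are IAO charges, at B3LYP-D3(BJ)/def2-SVP. At the saddle point the calculation finds a bond order of 0.32 for C1-S3 at the transition state and a bond order of 0.39 for C8-O7. The ring bonds around them carry a bond order of 1.38 for C5-C8, a bond order of 1.13 for O7-S3 and a bond order of 2.35 for C1-C5.

Charges come up for the atoms of the ring. The reactant has a charge of 0.31 e on S3 at the reactant end of the path, and the saddle point has a charge of 0.65 e on S3 at the transition state. For oxygen the pair is a charge of -0.50 e on O7 at the reactant end of the path and a charge of -0.69 e on O7 at the transition state. At the carbon that lets go of oxygen, the pair is a charge of 0.21 e on C8 at the reactant end of the path and a charge of 0.14 e on C8 at the transition state. The alkyne carbon that takes up sulfur has a charge of -0.05 e on C1 at the reactant end of the path and a charge of -0.06 e on C1 at the transition state.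

How far have the bonds come at the saddle point? C1-S3 has made 42% of its change in bond order, and C8-O7 has made 58% of its change in bond order. On average the two forming and breaking bonds stand at 50% of their change in bond order. The blind forecast that the transition state would be early does not hold: the saddle point is central.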